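`C[C@@H:5]1[N:6]=[N:3][CH2:2][CH:1]=[C:4]1Br>>C/[CH:5]=[C:4](/Br)[CH:1]=[CH2:2].[N:6]#[N:3]`

`C[C@H:5]1[N:6]=[N:3][CH2:2][CH:1]=[C:4]1C(=O)C(F)(F)F>>C/[CH:5]=[C:4](/C(=O)C(F)(F)F)[CH:1]=[CH2:2].[N:6]#[N:3]`

Read from left to right, both reactions drawn here are of one class: each is a retro-Diels-Alder loss of dinitrogen from a 3,6-dihydropyridazine to a diene.

Same in the bromo member and the trifluoroacetyl member: the ring and what happens to it. Each reactant is a six-membered ring with two adjacent nitrogens joined by a double bond, one carbon-carbon double bond, a methylene and a carbon bearing a methyl group. Going round by labels: C5 carries the methyl group and is bonded to N6, N6 to N3, N3 to the methylene carbon C2, C2 to C1, C1 to C4, and C4 back to C5. In both members C5-N6 breaks and C2-N3 breaks, and no bond forms between atoms that were apart. The ring opens at those two places and sets the two nitrogens free. N3-N6 rises to a triple bond. C4-C1 drops to a single bond. C5-C4 rises to a double bond, and so does C1-C2. One thing differs: the group on C4, a bromine atom in the bromo member, and a trifluoroacetyl group, attached through its carbonyl carbon, in the trifluoroacetyl member. C4 is in neither breaking bond; it is next to C5, which loses N6. Products: dinitrogen and an open-chain diene, with the methyl group on C5 and the varied group still on C4.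

No structure is optimised anew for the other kind of energy: geometries and harmonic frequencies are those of B3LYP-D3(BJ)/def2-SVP; the level B3LYP-D3(BJ)/def2-SVP and the gas phase apply to every barrier here; gaps of 1.0 kcal/mol or less are left uncalled; both members' barriers are counted from the reactant at its lowest located minimum; the free energies are for 298.15 K, each molecule taken as an ideal gas at 1 atm.

For the bromo member the barrier in electronic energy is 13.1 kcal/mol, for the trifluoroacetyl member it is 10.7 kcal/mol: the trifluoroacetyl member has the lower barrier, by 2.4 kcal/mol.

In free energy the barrier is 11.0 kcal/mol for the bromo member and 9.0 kcal/mol for the trifluoroacetyl member: the two lie 2.0 kcal/mol apart, and the trifluoroacetyl member has the lower barrier.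

From electronic energy to free energy the bromo member's barrier moves by -2.1 kcal/mol and the trifluoroacetyl member's by -1.7 kcal/mol; with its sign, as the trifluoroacetyl member's barrier less the bromo member's, the gap reads -2.4 kcal/mol and then -2.0 kcal/mol: a move of 0.4 kcal/mol.

Among 315 counted pairs that 253 reactions of the class form, a gap moves by 0.4 kcal/mol in the median where a barrier moves by 1.8 kcal/mol (sizes alone), and by 0.7 kcal/mol or less in eight pairs of ten; the order that is called in electronic energy, in 144 pairs, stands in free energy in 120, is turned round in none and is too close to call in 24; the count takes in this pair too.

With a further pair of the class in view, the gap in electronic energy carries over to free energy as it is, within 0.7 kcal/mol in eight cases of ten; against a gap's 0.4 kcal/mol, a barrier's own median move is 1.8 kcal/mol: twice as much or more; these numbers leave aside how near the harmonic treatment comes to the truth.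

Here the gap moves by 0.4 kcal/mol, which is within the allowance of 0.7 kcal/mol; the pair's order holds: the trifluoroacetyl member has the lower barrier in electronic energy and in free energy.

How often such an estimate holds was counted on some computed cases of the class; for further cases it may hold less often.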